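Read as drawn, the two reactants `F[C@@H:11]1[CH2:2][C@H:4]2[CH:8]=[CH:9][C@@H:7]1[CH:3]=[CH:10]2` and `O=C([C@@H:11]1[CH2:2][C@H:4]2[CH:10]=[CH:3][C@@H:7]1[CH:9]=[CH:8]2)C(F)(F)F` differ at one carbon, C11, which bears a fluoro group in the first and a trifluoroacetyl group in the second. Its neighbour C2 is a plain methylene carbon. Three bridges join C4 and C7: C8 and C9, C10 and C3, and C2 and C11. The fluoro member's step is `F[C@@H:11]1[CH2:2][C@H:4]2[CH:8]=[CH:9][C@@H:7]1[CH:3]=[CH:10]2>>F[CH:11]=[CH2:2].[cH:4]1[cH:8][cH:9][cH:7][cH:3][cH:10]1`. The bonds C4-C2 and C7-C11 break, and C11-C2 rises to a double bond. The carbons C4, C8, C9, C7, C3 and C10 remain as the ring of benzene, while C11 and C2 leave with the group as `C=CF` or `C=CC(=O)C(F)(F)F`. The varied group thus stands on an atom that loses a bond, and the methylene next to it loses the other one.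

From the structures alone, the forecaster reasoned that the carbonyl of the trifluoroacetyl group would conjugate with the emerging double bond at the transition state. The reactant should offer that carbonyl nothing to conjugate with. The electron-withdrawing pull of the trifluoromethyl group was thought to strengthen this further. Fluorine was thought to offer much less through lone pairs that could interact only weakly. The forecaster expected the trifluoroacetyl member to have the lower barrier, and it guessed a size for the gap.

Energies first: unless something else is named, an energy here is an electronic energy at ωB97M-V/def2-TZVP on geometries from B3LYP-D3(BJ)/def2-SVP in the gas phase, and a barrier is counted from the reactant at its lowest located minimum. On the order of the two barriers, the blind forecast that the trifluoroacetyl member would have the lower barrier holds: the barrier in electronic energy above the reactant at its lowest located minimum at ωB97M-V/def2-TZVP//B3LYP-D3(BJ)/def2-SVP in the gas phase for the fluoro member, 39.0 kcal/mol, is higher than that for the trifluoroacetyl member, 26.8 kcal/mol. For the size of the difference, the blind forecast of 3.0 kcal/mol for the gap by which the trifluoroacetyl member would lie below the other, both barriers taken in electronic energy above the reactant at its lowest located minimum at ωB97M-V/def2-TZVP//B3LYP-D3(BJ)/def2-SVP in the gas phase, came out 9.2 kcal/mol too small. Across the pair, the barrier in electronic energy above the reactant at its lowest located minimum at ωB97M-V/def2-TZVP//B3LYP-D3(BJ)/def2-SVP in the gas phase of the fluoro member lies 12.2 kcal/mol above that of the trifluoroacetyl member.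

For the bonds and atoms at the transition states, charges are IAO charges and bond orders are Wiberg bond orders in the IAO basis, at B3LYP-D3(BJ)/def2-SVP. In the optimised transition states, the substituted carbon is the place to begin: the share of its change in bond order that C7-C11 has made at the transition state of the trifluoroacetyl member, 66%, is larger than that at the transition state of the fluoro member, 53%. At the methylene carbon, the share of its change in bond order that C4-C2 has made at the transition state of the fluoro member, 49%, is larger than that at the transition state of the trifluoroacetyl member, 32%. Within each member, at the transition state of the trifluoroacetyl member, C7-C11 is further along than C4-C2, and C7-C11 and C4-C2 are about equally far along at the transition state of the fluoro member. The transition state is central in both members.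

Charges on the same carbons can be set side by side. At C11, the charge on C11 at the transition state of the trifluoroacetyl member, -0.21 e, is more negative than that at the transition state of the fluoro member, 0.15 e. At its neighbour C2, the charge on C2 at the transition state of the fluoro member, -0.31 e, is more negative than that at the transition state of the trifluoroacetyl member, -0.23 e. At C7 and C4, the charge on C7 at the transition state of the fluoro member, -0.13 e, is more negative than that at the transition state of the trifluoroacetyl member, -0.09 e, and the charge on C4 at the transition state of the trifluoroacetyl member, -0.10 e, and that at the transition state of the fluoro member, -0.10 e, are about the same.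

At the product side of the step, the reaction energy in electronic energy between the separate, relaxed molecules of the two sides at ωB97M-V/def2-TZVP//B3LYP-D3(BJ)/def2-SVP in the gas phase for the trifluoroacetyl member, -0.7 kcal/mol, is lower than that for the fluoro member, 1.3 kcal/mol. The calculation also holds a second reading of the barriers, in which the barrier in electronic energy above the reactant at its lowest located minimum at B3LYP-D3(BJ)/def2-SVP in the gas phase for the fluoro member, 31.6 kcal/mol, is higher than that for the trifluoroacetyl member, 18.2 kcal/mol.

Does the share of bond-order change at C4-C2 go along with the barrier in this pair?

In this pair the lower barrier in electronic energy above the reactant at its lowest located minimum at ωB97M-V/def2-TZVP//B3LYP-D3(BJ)/def2-SVP in the gas phase goes with the smaller share of its change in bond order that C4-C2 has made at the transition state.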